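For the step `CC(c1ccc(c(c1)N1CCN(c2cnccn2)CC1)NC(=O)c1c(nccc1)[C:3](=[CH2:8])C)C.C[CH:9]C>>C[CH:9](C)[CH2:8][C:3](C)c1c(C(Nc2c(N3CCN(CC3)c3cnccn3)cc(cc2)C(C)C)=O)cccn1`, how long is the forming bond at the saddle point, and how high is the barrier?

As drawn, C8 is the methylene end of the alkene and bears two hydrogens. C3 carries a methyl group and the pyridine ring, joined at the ring carbon next to the ring nitrogen. The neighbouring ring carbon bears the amide group. C9 is the radical carbon of the isopropyl radical and carries two methyl groups. One bond forms, C8-C9, and C8-C3 becomes single, with the unpaired electron on C3 in the product. What happens here is an addition of a carbon radical at the methylene carbon of a vinyl arene.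

The forecaster reasoned that a sigma bond gained for a pi bond should give an early transition state with a long C8-C9. It reasoned that the pyridine ring should lower the acceptor orbital of the alkene and give modest polar help. The forecaster expected the amide group and the methyl on C3 to twist the alkene out of the ring plane and weaken conjugation. It assumed that leaving the weak dispersion contacts of the two partners and stiffening their soft modes would add to the electronic barrier.

For the alkene bond the calculation shows C8-C3 of length 1.33 Å at the start of the path. The two changing bonds then stand at C8-C9 measuring 2.37 Å at the saddle point and C8-C3 measuring 1.35 Å at the saddle point. The guess of 2.30 Å for C8-C9 proved 0.07 Å too short. The optimised structure on the far side has C8-C9 of length 1.54 Å in the path's last minimum and C8-C3 measuring 1.50 Å in the path's last minimum.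

Now the energies: the zero is the two partners' complex, in gas-phase free energy (298 K and 1 atm, low modes treated after Grimme). Behind both energies and geometries stands the neural network potential OrbMol v2. The climb comes out as a barrier of 5.0 kcal/mol. The blind forecast of 8.5 kcal/mol for the barrier was 3.5 kcal/mol too high. Last comes a reaction energy that comes to -28.1 kcal/mol between the two end minima. The start is one located arrangement of the partners, in one conformer, which need not be the lowest. The potential approximates ωB97M-V with def2-TZVPD.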